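What sits on the reacting atoms can be read directly from the reaction as drawn: `F[C:6]([CH:5]=[C:9]=[O:8])=[O:1].[CH2:10]=[O:4]>>F[C:6]1=[CH:5][C:9](=[O:8])[O:4][CH2:10][O:1]1`. The left-hand molecule, `[O:8]=[C:9]=[CH:5][C:6](=[O:1])F`, is a chain of five atoms, O1, C6, C5, C9 and O8, with a fluorine as its one branch. C6 bears that fluorine and is doubly bonded to O1, and this end of the chain is an acyl fluoride. C5, next to C6, bears one hydrogen and is doubly bonded to C9. C9 bears no hydrogen: it is the central carbon of the ketene unit, doubly bonded to both C5 and O8. The other molecule, `[CH2:10]=[O:4]`, is formaldehyde: C10 bears two hydrogens and is doubly bonded to O4, and hydrogen is the one substituent on this partner. Of the four atoms that take part in the new bonds, O1 and O4 carry no further group, C9 carries O8, and C10 carries its two hydrogens. The fluorine stands on C6, next to O1.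

The step drawn here, read from left to right, is a [4+2] cycloaddition of an alpha-oxoketene with a carbonyl compound to a 1,3-dioxin-4-one.

Two bonds form between the partners. O1-C10 is a new bond, joining the oxygen of the acyl fluoride to the carbon of formaldehyde. C9-O4 is a new bond too, joining the ketene carbon to the oxygen of formaldehyde. As drawn, no bond breaks outright; the changes in the remaining bonds are changes of order. C5-C9 drops to a single bond. O1-C6 drops to a single bond. C10-O4 drops to a single bond. C6-C5 rises to a double bond. O8 remains attached to C9, and that bond is drawn double on both sides of the reaction. The right-hand structure, `[O:8]=[C:9]1[CH:5]=[C:6](F)[O:1][CH2:10][O:4]1`, is a six-membered ring made up of C6, C5, C9, O4, C10 and O1. In it the fluorine still stands on C6, which is now a ring carbon of the double bond to C5, and C5 still bears its hydrogen. C9 is a ring carbonyl carbon bearing O8, and C10 is a methylene group between the ring oxygens O1 and O4.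

At B3LYP-D3(BJ)/def2-SVP in the gas phase: electronic energies, counted from the complex of the two partners; a bond's progress is the share made of its change in Wiberg bond order between the path's two ends. The barrier comes to 5.7 kcal/mol, the reaction energy to -17.1 kcal/mol. At the saddle point O1-C10 measures 2.14 Å (bond order 0.20) and C9-O4 measures 1.93 Å (bond order 0.31). There the two forming bonds have come 26% of their way on the mean; in its class, 91 steps computed alike, the median is 24% and eight of ten lie between 21% and 31%: this step lies inside that span. Halved at the median of their reaction energies, -23.1 kcal/mol, these steps show a median of 23% at the saddle points of the more downhill half and of 27% in the other half: in this class the bonds have come less far at the saddle points of the more downhill steps; this step is of the less downhill half. Three classes computed alike, in the order of their median reaction energies, each with that median and with the median of how far the bonds have come at its saddle points: a 1,3-dipolar cycloaddition of a nitrile imine to an alkene, 279 steps: -56.1 kcal/mol, 23%; this step's class, 91 steps: -23.1 kcal/mol, 24%; a 1,5-shift of an acyl group between the two oxygens of an enol ester of a 1,3-dicarbonyl compound, 175 steps: +0.3 kcal/mol, 50%. A next step of this step's class has 7 points to allow for around the class's median: eight of ten or more of its steps keep within that; less far the more downhill that next step is.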